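`[H]/N=[C:8](\N)[C:7](=C)[C:2](C)=[O:5]`

The forecaster thought first of a shift of the amidine carbon C8 from carbon to oxygen. What the drawn structures show is plain enough. In the reactant `[H]/N=[C:8](\N)[C:7](=C)[C:2](C)=[O:5]` C8 carries an imine nitrogen and an amino group and is bonded to C7. C7 also holds a methylene group and the acetyl carbon C2, whose oxygen is O5. In the product `[H]/N=[C:8](\N)[O:5][C:2](C)=[C:7]=C` C8 sits on O5. Between the two pictures C8-C7 breaks and C8-O5 forms. C2-O5 drops to a single bond, and C2-C7 rises to a double bond, so that C7 becomes the middle carbon of an allene. The four reacting atoms C8, C7, C2 and O5 close a ring of four at the transition state.

The forecaster reasoned that the two nitrogens on C8 would support positive character on that carbon. It pictured the transition state as a cation-like amidine fragment held between a carbanion-like C7 and an alkoxide-like O5. The forecaster argued that a lone pair on the imine nitrogen could help the new bond to oxygen. It still expected a four-membered transition state to be costly. The forecaster judged that the product should be the poorer side in energy, since a carbonyl group and a conjugated alkene would be traded for an allene and a carbon-oxygen linkage to the amidine carbon. On both counts it guessed a high barrier. The forecaster expected the two partial bonds to C8 to be fairly even, with the breaking bond stretched and the forming bond still somewhat long. Its guess for the look of the transition state was central.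

Now the geometry at the saddle point, where the calculation gives lengths of 1.75 Å for C8-O5 and 2.09 Å for C8-C7 at the transition state. A word on the bookkeeping for what comes next: the charges are IAO charges and the bond orders are of Wiberg's kind, in the IAO basis, at B3LYP-D3(BJ)/def2-SVP on the data set's geometries. For the two bonds to C8 the calculation gives a C8-O5 bond order of 0.49 at the transition state and a C8-C7 bond order of 0.36. On how much of its change each has made: C8-O5 has made 48% of its change in bond order, and C8-C7 has made 63% of its change in bond order. For the pair, the two forming and breaking bonds have made 56% of their change in bond order on average. The other two sides of the ring show a C2-C7 bond order of 1.30 and a C2-O5 bond order of 1.43. The charges the calculation gives are a charge of 0.38 e on C8, a charge of -0.22 e on C7 and a charge of -0.34 e on O5.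

How high is the barrier? A convention comes before the answer: unless something else is named, an energy here is an electronic energy at B3LYP-D3/TZVP in the gas phase, and a barrier is counted from the reactant as the data set optimised it on its own. The energies are the RGD1 data set's own, at B3LYP-D3/TZVP; the set assigned the saddle point to this reaction with a trained classifier and reports no path followed from it at a DFT level; bond orders and charges are ours, at B3LYP-D3(BJ)/def2-SVP on the data set's geometries. For the forward step the calculation gives an 82.9 kcal/mol barrier in electronic energy at B3LYP-D3/TZVP in the gas phase (above the reactant as the data set optimised it on its own). Between the two sides it gives a reaction energy of 27.8 kcal/mol in electronic energy at B3LYP-D3/TZVP in the gas phase (between the molecules of the two sides, each as the data set optimised it on its own). For the way back it gives a reverse barrier of 55.1 kcal/mol in electronic energy at B3LYP-D3/TZVP in the gas phase (above the product as the data set optimised it on its own).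

The guesses can now be taken one at a time. On the height: the blind forecast of 46.0 kcal/mol for the barrier in electronic energy at B3LYP-D3/TZVP in the gas phase (above the reactant as the data set optimised it on its own) came out 36.9 kcal/mol too low. On the forming bond: the blind forecast of 1.95 Å for C8-O5 at the transition state came out 0.20 Å too long. On the breaking bond: the forecast of 2.05 Å for C8-C7 came out 0.04 Å too short, which counts as a hit. On the look of the transition state: the blind forecast that the transition state would be central holds: the saddle point is central.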